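Question: for the loss of dinitrogen from the ring `CO[C:5]1=[CH:2][CH2:1][N:6]=[N:8][CH2:3]1`, how high is the barrier, how long are the two breaking bonds at the saddle point, and where on the path does that saddle point lie?

The forecaster thought on seeing the structures of a cycloreversion, a ring that would fall apart in a cyclic shift of six electrons. The drawn structures say what has to happen. The reactant is a six-membered ring with an azo unit, N6 and N8, and a ring alkene between C2 and C5, and C5 carries the methoxy group. C1-N6 breaks and C3-N8 breaks. What is left is the diene `C=CC(=C)OC` and the molecule `N#N`.

The forecaster reasoned that the driving force should be very large, since a triply bonded dinitrogen and a conjugated diene would come from an ordinary ring. It reasoned that a fragmentation of this kind should have a transition state like the reactant, with the breaking bonds expected to be only moderately stretched. The saddle point was therefore expected early on the path. The forecaster argued that the methoxy group on C5, next to C3, should push electron density into the emerging diene and so should weaken C3-N8 against C1-N6. It expected C3-N8 to be the longer of the two at the saddle point. For the barrier, the forecaster judged that such rings should give up dinitrogen on mild heating, so that a moderate value would be right.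

Now the calculation, beginning with the geometry. In the optimised ring one finds C1-N6 measuring 1.50 Å at the reactant end of the path and C3-N8 measuring 1.51 Å. The saddle point is identified by a single imaginary frequency of 539i cm-1. On the bond at the methylene end remote from the methoxy group, the optimised saddle point has C1-N6 measuring 1.77 Å at the transition state; the forecast of 2.08 Å for C1-N6 came out 0.31 Å too long. The other breaking bond sits beside the carbon that bears the methoxy group, and here the structure shows C3-N8 measuring 1.86 Å. The forecast of 2.15 Å for C3-N8 came out 0.29 Å too long. Set side by side, C3-N8 at the transition state, 1.86 Å, is longer than C1-N6, 1.77 Å.

The next question is how the motion across the saddle point is shared between the two bonds. In the calculation, C1-N6 makes up 48% of the stretching of the two breaking bonds in the imaginary mode, and C3-N8 makes up 52% of the stretching of the two breaking bonds in the imaginary mode.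

How far have the bonds come? A word on terms: by bond order is meant the Wiberg bond order in the IAO basis, by charge the IAO charge, at B3LYP-D3(BJ)/def2-SVP. The breaking bonds show a C1-N6 bond order of 0.63 at the transition state and a C3-N8 bond order of 0.59. Between the two nitrogen atoms the analysis has an N8-N6 bond order of 2.33, and in the carbon chain a C1-C2 bond order of 1.27, a C5-C3 bond order of 1.24 and a C2-C5 bond order of 1.50. Expressed as progress, C1-N6 has made 34% of its change in bond order, and C3-N8 has made 39% of its change in bond order. For the pair, the two breaking bonds have made 36% of their change in bond order on average. As to the place of the saddle point on the path, the blind forecast that the transition state would be early holds: this is an early transition state.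

Last come the energies, and their convention is this: barriers are counted from the minimum at the reactant end of the path; unless something else is named they are given in electronic energy, in the gas phase, at ωB97M-V/def2-TZVP//B3LYP-D3(BJ)/def2-SVP. For the step as a whole the computation yields a reaction energy in electronic energy between the minima at the two ends of the path at ωB97M-V/def2-TZVP//B3LYP-D3(BJ)/def2-SVP in the gas phase that comes to -41.7 kcal/mol. For the climb it yields an 11.9 kcal/mol barrier in electronic energy above the minimum at the reactant end of the path at ωB97M-V/def2-TZVP//B3LYP-D3(BJ)/def2-SVP in the gas phase. The blind forecast of 28.0 kcal/mol for the barrier in electronic energy above the minimum at the reactant end of the path at ωB97M-V/def2-TZVP//B3LYP-D3(BJ)/def2-SVP in the gas phase came out 16.1 kcal/mol too high.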